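`O=c1o[cH:2][cH:1][cH:7][cH:6]1.C[Se][CH:8]=[CH2:9]>>C[Se][C@H:8]1[C@@H:6]2C(=O)O[C@@H:2]([CH:1]=[CH:7]2)[CH2:9]1`

`O=c1o[cH:2][cH:1][cH:7][cH:6]1.Cc1ccc([CH:8]=[CH2:9])cc1>>Cc1ccc([C@H:8]2[C@@H:6]3C(=O)O[C@@H:2]([CH:1]=[CH:7]3)[CH2:9]2)cc1`

Read from left to right, both reactions drawn here are of one class: each is a Diels-Alder reaction of a 2-pyrone with an alkene.

The single change between the two structures is the group on C8 of the alkene: a methylseleno group in the methylseleno member, a 4-methylphenyl group in the 4-methylphenyl member. The diene partner is the same pyrone ring in both, with a carbonyl group on a ring carbon. Going round from the carbonyl carbon: the ring oxygen, C2, C1, C7, C6, then back to the carbonyl carbon. The alkene is C8-C9, and C9 is a bare methylene end in both members. In the methylseleno member, selenium is bonded directly to C8 and carries a methyl group. In the 4-methylphenyl member, a benzene ring is bonded to C8 through a ring carbon, and the methyl group stands on the ring carbon opposite.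

Two bonds form: C6-C8 and C2-C9. No bond is drawn as breaking. C8-C9, C6-C7 and C1-C2 each drop to a single bond, and C7-C1 rises to a double bond. The changed group stands directly on C8, an atom that gains a bond.

Each product is a bridged bicyclic lactone containing a new carbon ring. That ring runs C6, C7, C1, C2, C9, C8, and the lactone's carbonyl carbon and oxygen bridge C6 and C2. The methylseleno or 4-methylphenyl group stays on C8.

A gap is called only where it is larger than 1.0 kcal/mol; the zero of both barriers is the separated molecules; the numbers compared are barriers at B3LYP-D3(BJ)/def2-SVP in the gas phase; the geometries come from B3LYP-D3(BJ)/def2-SVP for both kinds of energy, the harmonic frequencies from the same level; to get the zero-point-corrected energy, the harmonic vibrations' zero-point energy is added to the electronic energy.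

The methylseleno member comes to a barrier of 15.2 kcal/mol in electronic energy, the 4-methylphenyl member to one of 13.3 kcal/mol; the 4-methylphenyl member's is the lower by 1.9 kcal/mol.

In the zero-point-corrected energy the barrier is 16.4 kcal/mol for the methylseleno member and 14.7 kcal/mol for the 4-methylphenyl member; the 4-methylphenyl member's is the lower by 1.7 kcal/mol.

The barriers move by +1.2 kcal/mol for the methylseleno member and by +1.4 kcal/mol for the 4-methylphenyl member between electronic energy and the zero-point-corrected energy; taken as the 4-methylphenyl member's barrier less the methylseleno member's, the gap is -1.9 kcal/mol in electronic energy and -1.7 kcal/mol in the zero-point-corrected energy, a move of 0.2 kcal/mol.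

Taking the counted pairs of the class together, 178 pairs of 125 reactions, barriers move by 1.5 kcal/mol in the median, gaps by 0.1 kcal/mol, each taken without its sign; in eight of ten pairs the gap moves by 0.2 kcal/mol at most; 128 of the pairs have a gap that is called in electronic energy: in the zero-point-corrected energy the order is kept in 126 of these, turned round in none and too close to call in 2; this pair is among those counted.

Turning to a further pair of the class, the estimate of the gap in the zero-point-corrected energy is the gap in electronic energy, to within 0.2 kcal/mol in eight cases of ten; against a gap's 0.1 kcal/mol, a barrier's own median move is 1.5 kcal/mol: twice as much or more; none of these numbers says how accurate the harmonic treatment is.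

Here the gap moves by 0.2 kcal/mol, which is within the allowance of 0.2 kcal/mol; the pair's order holds: the 4-methylphenyl member has the lower barrier in electronic energy and in the zero-point-corrected energy.

How often such an estimate holds was counted on some computed cases of the class; for further cases it may hold less often.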